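How high is the barrier, how long are the two forming bonds and what does the transition state look like in the step `C=CC[N:8]=[N+:7]=[N-:1].CC(=O)[C:2]#[CH:6]>>C=CC[n:8]1[n:7][n:1][c:2](C(C)=O)[cH:6]1`?

At first sight the forecaster reasoned that the acetyl group should make C6 the electrophilic end of the triple bond. As drawn, from left to right, this step is a 1,3-dipolar cycloaddition of an azide to an alkyne. Partner A is `C=CC[N:8]=[N+:7]=[N-:1]`, which bears N1, N7 and N8, and partner B is `[CH:6]#[C:2]C(C)=O`, which bears C2 and C6. N8 is the nitrogen that carries the allyl group, N1 is the free end of the chain of three nitrogens, and N7 sits between them. C2 and C6 are the two carbons of the triple bond, with the acetyl group on C2 and a hydrogen on C6. N8-C6 forms, N1-C2 forms, and the product is drawn with N8, N7, N1, C2 and C6 in a five-membered ring.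

The forecaster argued that the acetyl group would pull down the empty orbital of the alkyne and polarize the triple bond. The forecaster concluded that N8-C6 should be the shorter partial bond at the transition state and that N1-C2 should be the longer one. The difference between the two was expected to stay moderate, since the alkyne should be only mildly polarized. The forecaster judged that the acetyl group should bring the barrier somewhat below that of a plain alkyne. The allyl group was expected to add no electronic effect of its own. The forecaster reasoned that a strongly exothermic ring closure should pass through an early transition state.

The calculation locates a saddle point with a single imaginary frequency of 407i cm-1. At that saddle point the reacting atoms form a ring of five atoms. The path has a single stage. Looking at the motion itself, N8-C6 makes up 52% of the stretching of the two forming bonds in the imaginary mode, and N1-C2 makes up 48% of the stretching of the two forming bonds in the imaginary mode.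

Lengths come next: the optimised structure has N8-C6 measuring 2.05 Å at the transition state. The forecast of 2.18 Å for N8-C6 turned out 0.13 Å too long, which counts as a hit. The other new bond appears as N1-C2 measuring 2.34 Å. The forecast of 2.30 Å for N1-C2 turned out 0.04 Å too short, which counts as a hit.

On the matter of bonding, by bond order is meant the Wiberg bond order in the IAO basis, by charge the IAO charge, at B3LYP-D3(BJ)/def2-SVP. How far have the bonds come at the saddle point? The two new contacts carry N8-C6 with a bond order of 0.34 at the transition state and N1-C2 with a bond order of 0.24. Within the partners the same structure keeps N8-N7 with a bond order of 1.44, N7-N1 with a bond order of 2.18 and C6-C2 with a bond order of 2.49. N8-C6 stands at 26% of its change in bond order, and N1-C2 stands at 18% of its change in bond order. The two forming bonds have made 22% of their change in bond order on average. The blind forecast that the transition state would be early holds: the saddle point is early.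

Charge has also moved between the two molecules: partner A has given up 0.09 e of charge at the transition state, and partner B has taken up 0.09 e of charge at the transition state. In the orbitals of the separated molecules, the gap from the HOMO of partner A to the LUMO of partner B at B3LYP-D3(BJ)/def2-SVP, 5.3 eV, is smaller than the gap from the HOMO of partner B to the LUMO of partner A at B3LYP-D3(BJ)/def2-SVP, 6.6 eV.

For the energies, unless the sentence names something else, read every energy as electronic energy with zero-point energy at ωB97M-V/def2-TZVP on geometries from B3LYP-D3(BJ)/def2-SVP in the gas phase and every barrier as measured from the separated molecules. Over the whole step, the calculation arrives at a reaction energy that comes to -76.5 kcal/mol in electronic energy with zero-point energy between the separate, relaxed molecules of the two sides at ωB97M-V/def2-TZVP//B3LYP-D3(BJ)/def2-SVP in the gas phase. Reaching the saddle point carries a price for each molecule, and the electronic distortion energy of partner A at B3LYP-D3(BJ)/def2-SVP in the gas phase, 16.3 kcal/mol, is larger than that of partner B, 6.9 kcal/mol. The 16.3 kcal/mol of electronic energy to distort partner A, the 6.9 kcal/mol of electronic energy to distort partner B and the electronic interaction energy of -13.7 kcal/mol between them add up to the barrier of 9.5 kcal/mol in electronic energy above the separated molecules at B3LYP-D3(BJ)/def2-SVP in the gas phase. The medium comes in as well: the barrier, counted from the separated molecules, moves by 0.4 kcal/mol on the way from the gas phase into the SMD (solvation model based on density) continuum model of acetonitrile, at B3LYP-D3(BJ)/def2-SVP, in electronic energy: the two values count as about the same.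

Last comes the height of the barrier itself. Level after level on the same structures (the saddle point and the minima on both sides, from B3LYP-D3(BJ)/def2-SVP), the barrier in electronic energy with zero-point energy above the separated molecules in the gas phase reads 10.4 kcal/mol at B3LYP-D3(BJ)/def2-SVP, 10.0 kcal/mol at B3LYP-D3(BJ)/6-31G(d), 15.7 kcal/mol at M06-2X/6-311+G(d,p), 18.3 kcal/mol at ωB97X-D/def2-TZVP and 16.3 kcal/mol at ωB97M-V/def2-TZVP. The blind forecast of 18.5 kcal/mol for the barrier in electronic energy with zero-point energy above the separated molecules at ωB97M-V/def2-TZVP//B3LYP-D3(BJ)/def2-SVP in the gas phase turned out 2.2 kcal/mol too high.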